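The cyclopropyl member: `C[C:8]#[CH:7].C1CC1[S:6][OH:4]>>C/[CH:8]=[CH:7]/[S@:6](C1CC1)=[O:4]`. The 4-(methoxycarbonyl)phenyl member: `C[C:8]#[CH:7].COC(=O)c1ccc([S:6][OH:4])cc1>>COC(=O)c1ccc([S@@:6](/[CH:7]=[CH:8]/C)=[O:4])cc1`. Taken from left to right as drawn, each of the two reactions is a syn addition of a sulfenic acid to an alkyne over five centres, giving the vinyl sulfoxide.

Both reactions have one alkyne on the left-hand side: its terminal carbon C7 carries a hydrogen, its internal carbon C8 carries a methyl group, and C8-C7 is drawn as a triple bond. Beside it stands a sulfenic acid, whose sulfur S6 bears the hydroxyl oxygen O4 with its hydrogen H4. The right-hand side of each reaction holds one molecule, a vinyl sulfoxide. In both members this molecule has two bonds that the left-hand side lacks, C8-H4 and C7-S6, and O4-H4 is gone. C8-C7 is drawn there as a double bond, and O4 stands on S6 as the sulfoxide oxygen, drawn with a double bond to sulfur. The two members differ in the group on S6. In the cyclopropyl member it is a three-membered carbon ring, joined to S6 through one ring carbon. In the 4-(methoxycarbonyl)phenyl member it is a six-membered benzene ring, joined to S6 through one ring carbon, with the ester group on the ring carbon opposite. On both sides of both reactions this group sits on S6, an atom whose bonds change, and on the right-hand side S6 links it to C7.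

Lower means further towards the negative; at 1.0 kcal/mol or less apart, two reaction energies are too close to call; for both members the reaction energy is taken between the separate, relaxed molecules of the two sides, right-hand side less left-hand side; reactants and products keep their gas-phase structures, and the solvent model is applied to these in a single-point calculation; only the medium changes; the reaction energies stay electronic and at B3LYP-D3(BJ)/def2-SVP. Taken in the gas phase, the reaction energy is -26.3 kcal/mol in the cyclopropyl member's case and -22.2 kcal/mol in the 4-(methoxycarbonyl)phenyl member's; the cyclopropyl member's reaction energy is the lower of the two, by 4.1 kcal/mol. In a conductor-like polarizable continuum model of toluene the reaction energy of the cyclopropyl member is -25.4 kcal/mol and that of the 4-(methoxycarbonyl)phenyl member -21.1 kcal/mol; the difference comes to 4.3 kcal/mol, and the lower value belongs to the cyclopropyl member. Run the 4-(methoxycarbonyl)phenyl member's reaction forwards and the cyclopropyl member's backwards, on paper: the energy of that exchange is the 4-(methoxycarbonyl)phenyl member's reaction energy less the cyclopropyl member's. The shifts from the gas phase to the conductor-like model of toluene are +0.9 kcal/mol (the cyclopropyl member) and +1.1 kcal/mol (the 4-(methoxycarbonyl)phenyl member); the difference was +4.1 kcal/mol and becomes +4.3 kcal/mol: a change of 0.2 kcal/mol. From 200 reactions of this class 279 pairs were formed and counted: a reaction energy shifts by 0.6 kcal/mol in the median, a difference by 0.3 kcal/mol (sizes only); eight in ten differences change by 0.5 kcal/mol at most; a lower member is named in the gas phase in 191 pairs; in the conductor-like model of toluene that member stays lower in 181, gives way in none, and the call is too close in 10; this pair is one of the pairs counted for the class. Given a further pair from this class, the difference in the gas phase is kept as the estimate in the conductor-like model of toluene, with 0.5 kcal/mol either way covering eight cases out of ten; in 181 of the 191 ranked pairs the lower member stays the same; single reaction energies are shifted at least twice as much, 0.6 kcal/mol against 0.3 kcal/mol in the median; the 0.5 kcal/mol reflects how the differences scatter, not how accurate the continuum model is. Carried over unchanged, this pair's difference would be off by 0.2 kcal/mol, within the 0.5 kcal/mol allowed; and the cyclopropyl member keeps the lower reaction energy from the gas phase to the conductor-like model of toluene.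

How often such an estimate holds was counted on some computed cases of the class; for further cases it may hold less often.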